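`CCOC(=O)/[C:5]([CH:10]=[CH2:3])=[CH:6]/[CH:9]=[CH:1]\[CH3:4]>>CCOC(=O)[C:5](=[CH:10]/[CH3:3])/[CH:6]=[CH:9]\[CH:1]=[CH2:4]`

`FC(F)(F)/[C:5]([CH:10]=[CH2:3])=[CH:6]/[CH:9]=[CH:1]\[CH3:4]>>FC(F)(F)[C:5](=[CH:10]/[CH3:3])/[CH:6]=[CH:9]\[CH:1]=[CH2:4]`

The two reactions shown share their class: either one, taken from left to right as drawn, is a [1,7]-sigmatropic hydrogen shift.

One group is swapped between the two structures: the ethoxycarbonyl member has an ethoxycarbonyl group on C5, and the trifluoromethyl member has a trifluoromethyl group there. The rest holds for both members. Left-hand side: a triene whose carbon chain runs from C3 through C10, C5, C6, C9 and C1 to C4, with C3 as a methylene end and C4 as a methyl end carrying H4. Right-hand side: a triene on the same chain, with C3 as the methyl end carrying H4 and C4 as the methylene end. H4-C3 is the new bond on the right, and H4-C4 breaks. C4-C1, C9-C6 and C5-C10 each rise to a double bond; C1-C9, C6-C5 and C10-C3 each drop to a single bond. On both sides the swapped group sits directly on C5, one of the atoms whose carbon-carbon bonds change. C5 is bonded to C10 and C6, both of which are also atoms with changing bonds. From the atoms whose bonds to H4 change, the group's carbon anchor C5 is two bonds from C3 and four bonds from C4.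

Lower means further towards the negative; at 1.0 kcal/mol or less apart, two reaction energies are too close to call; both reaction energies are defined alike: the difference between the reactant and the product, each at its lowest located minimum, with the left-hand side subtracted; the four reaction energies are electronic energies, computed for the gas phase; structures are not part of the comparison: reactants and products are those optimised at B3LYP-D3(BJ)/def2-SVP for both levels.

At B3LYP-D3(BJ)/def2-SVP, 0.6 kcal/mol is computed as the reaction energy of the ethoxycarbonyl member, 1.2 kcal/mol as that of the trifluoromethyl member; with a difference of 0.6 kcal/mol no lower member is named.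

At ωB97M-V/def2-TZVP the ethoxycarbonyl member shows a reaction energy of -2.1 kcal/mol, the trifluoromethyl member one of -0.8 kcal/mol; the difference comes to 1.3 kcal/mol, and the lower value belongs to the ethoxycarbonyl member.

The difference, the trifluoromethyl member's reaction energy less the ethoxycarbonyl member's, is itself a reaction energy: that of a formal exchange, the trifluoromethyl member's reaction run forwards and the ethoxycarbonyl member's run backwards.

The ethoxycarbonyl member's reaction energy shifts by -2.7 kcal/mol between B3LYP-D3(BJ)/def2-SVP and ωB97M-V/def2-TZVP; the trifluoromethyl member's shifts by -2.0 kcal/mol; with its sign, the difference is +0.6 kcal/mol before and +1.3 kcal/mol after the change, 0.7 kcal/mol apart.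

For this class the count runs over 164 pairs, which draw on 66 reactions: by size, reaction energies shift by 0.7 kcal/mol in the median and differences change by 1.2 kcal/mol; eight in ten differences change by no more than 2.3 kcal/mol; a lower member is named at B3LYP-D3(BJ)/def2-SVP in 96 pairs; at ωB97M-V/def2-TZVP that member stays lower in 80, gives way in none, and the call is too close in 16; the pairs counted for the class include this pair.

In the case of one more pair from this class, no correction is applied: the difference at B3LYP-D3(BJ)/def2-SVP is taken over at ωB97M-V/def2-TZVP, and eight times out of ten that misses by 2.3 kcal/mol or less; of the 96 ranked pairs the ranking survives in 80; for a single reaction energy the median shift, 0.7 kcal/mol, is not above the 1.2 kcal/mol by which a difference changes; the 2.3 kcal/mol reflects how the differences scatter, not how accurate either level is.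

This pair: a change of 0.7 kcal/mol in the difference, within the 2.3 kcal/mol that covers eight pairs in ten; at B3LYP-D3(BJ)/def2-SVP no lower member can be named, while at ωB97M-V/def2-TZVP the ethoxycarbonyl member lies lower.

How often such an estimate holds was counted on some computed cases of the class; for further cases it may hold less often.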